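Question: in `[H]/N=C(/C)[N:6]([NH2:4])[CH2:9]C/[CH:1]=[N:8]\[H]>>[H]/N=C(C)\[N:6]=[N:4]\[H].C1[CH:1]([NH2:8])[CH2:9]1`, which bonds change, and what does the calculation show on the named atoms and in those bonds at the two ends of the path and at the transition state?

Two bonds form, C1-C9 and N8-H4, and two bonds break, C9-N6 and H4-N4. The reactant is one open chain. A nitrogen in its middle carries an amino group, an amidine carbon with a methyl group, and a chain of two methylene groups that ends in an aldimine. The products are a diazene that keeps the amidine carbon, and cyclopropylamine, whose ring has three carbon atoms. The reacting atoms form a ring of six atoms at the transition state. In the calculation, where the path ends, the product molecules lie side by side in one complex.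

Reactant end of the path, transition state, product end: in that order, the named atoms' IAO charges, at B3LYP-D3(BJ)/def2-SVP, in e: C9 -0.13, -0.27, -0.30; N6 -0.13, -0.18, -0.13; N4 -0.44, -0.36, -0.25; H4 0.24, 0.23, 0.23; N8 -0.40, -0.43, -0.54; C1 0.04, 0.04, -0.01.

C9 is the methylene carbon bonded to the central nitrogen N6 in the reactant; in the product it is a ring carbon of cyclopropylamine, next to the carbon that bears the amino group. By the computed charges, on the way to the transition state C9 has become more negative by 0.14 e: the largest such shift among the named atoms. Over all six named atoms, from the amino nitrogen to the aldimine nitrogen, about half of the shift in charge on the named atoms is done by the transition state.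

Bond by bond, the Wiberg order (IAO basis, at B3LYP-D3(BJ)/def2-SVP) at these three places: C1-C9 0.01, 0.36, 0.95; N8-H4 0.00, 0.51, 0.89; C9-N6 1.00, 0.36, 0.00; H4-N4 0.91, 0.40, 0.04; N6-N4 1.03, 1.44, 1.94; C1-N8 1.98, 1.49, 1.05.

C9-N6 is the bond that ties the carbon chain to the hydrazine nitrogen, and C1-C9 is the bond that closes the three-membered ring between the methylene carbon and the former aldimine carbon. By the computed orders, of the bonds that form or break, C9-N6, which breaks, has come furthest at the transition state, 64% of its change in bond order, and C1-C9, which forms, least, 37%. The methylene carbon described above belongs to these two bonds: C9 is an end of both C9-N6 and C1-C9.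

For the passage through the six-atom ring, with hydrogen H4 between the two nitrogens N4 and N8, the calculation gives a 73.7 kcal/mol barrier in electronic energy above the minimum at the reactant end of the path at ωB97M-V/def2-TZVP//B3LYP-D3(BJ)/def2-SVP in the gas phase.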